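`C/[CH:7]=[C:3](\C)[O:1][C:6]#[N:9]`

Question: what does replacing the methyl group on C3 by an amino group do to the barrier of this rearrangement, and what at the saddle point goes along with it?

How high is the barrier in each of the two members, and where on the five reacting atoms do the two saddle points differ?

The methyl member is `C/[CH:7]=[C:3](\C)[O:1][C:6]#[N:9]>>C[CH:7]([N+:9]#[C-:6])[C:3](C)=[O:1]`, the amino member `C/[CH:7]=[C:3](\N)[O:1][C:6]#[N:9]>>C[CH:7]([N+:9]#[C-:6])[C:3](N)=[O:1]`. In both reactants O1 carries the cyano group through C6, and O1 sits on C3, one end of the double bond to C7. In both products N9 is bonded to C7 and C6 is a terminal carbon with a formal negative charge. Between the two pictures C7-N9 forms and O1-C6 breaks. C3-O1 rises to a double bond and C3-C7 drops to a single bond. At the saddle point the reacting atoms O1, C6, N9, C7 and C3 make up a ring of five. The varied group stands on C3. This atom keeps all its neighbours, and it is bonded both to O1 and to C7, each of which belongs to one of the forming and breaking bonds.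

For what comes next, energies are given in electronic energy at B3LYP-D3/TZVP in the gas phase, unless something else is named, and a barrier is counted from the reactant as the data set optimised it on its own. The energies are the RGD1 data set's own, at B3LYP-D3/TZVP; the set assigned each saddle point to its reaction with a trained classifier and reports no path followed from any of them at a DFT level; bond orders and charges are ours, at B3LYP-D3(BJ)/def2-SVP on the data set's geometries. The calculation gives the effect of the change directly: from the methyl member to the amino member the barrier in electronic energy at B3LYP-D3/TZVP in the gas phase (above the reactant as the data set optimised it on its own) goes down by 14.3 kcal/mol, from 63.2 kcal/mol to 48.9 kcal/mol.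

Now the two saddle points, for which by bond order is meant the Wiberg bond order in the IAO basis, by charge the IAO charge, at B3LYP-D3(BJ)/def2-SVP on the data set's geometries. C7 is a neighbour of C3, and the bond to ask about is C7-N9, set against O1-C6. The calculation finds that at the transition state of the methyl member, C7-N9 is further along than O1-C6, and that at the transition state of the amino member, O1-C6 is less advanced than C7-N9. On the position, the transition state is early in both members. Several further quantities were set side by side, and the two members are about the same in the mean share of their change in bond order that the two forming and breaking bonds have made, the charge on C6, the charge on N9 and the synchronicity, all at the transition state.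

What differs is found on the two atoms bonded to C3. On the oxygen side the calculation gives that the charge on O1 at the transition state of the amino member, -0.28 e, is more negative than that at the transition state of the methyl member, -0.22 e. On the carbon side it gives that the charge on C7 at the transition state of the amino member, -0.21 e, is more negative than that at the transition state of the methyl member, -0.16 e. As to the product side, the calculation gives that the reaction energy in electronic energy at B3LYP-D3/TZVP in the gas phase (between the molecules of the two sides, each as the data set optimised it on its own) for the amino member, -24.0 kcal/mol, is lower than that for the methyl member, -7.1 kcal/mol.

Which charge on C7 goes with which barrier in this pair? In this pair the lower barrier in electronic energy at B3LYP-D3/TZVP in the gas phase goes with the more negative charge on C7 at the transition state.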